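`CO[c:4]1[cH:3][cH:6]o[cH:1]1.CCOC[CH:9]=[O:2]`

The question is how the group on the carbon next to the aldehyde carbon C9 changes the barrier when one methoxyfuran adds to six different aldehydes. The furan `CO[c:4]1[cH:3][cH:6]o[cH:1]1` carries its methoxy group on C4. C1 and C3 are the ring carbons joined to C4, C1 is also bonded to the ring oxygen, and C6 stands between C3 and that oxygen. The aldehyde of the ethoxy member, `CCOC[CH:9]=[O:2]`, has a hydrogen and a methylene carbon on C9, and the ethoxy group sits on that methylene carbon. The whole reaction as drawn is `CO[c:4]1[cH:3][cH:6]o[cH:1]1.CCOC[CH:9]=[O:2]>>CCOC[C@@H:9]1[C@H:1]2O[C@H:6]([CH:3]=[C:4]2OC)[O:2]1`.

Two bonds form, C1-C9 and C6-O2, and the reacting atoms form a ring of six atoms at the transition state in every member. In the drawn product C4-C3 rises to a double bond, C1-C4 drops to a single bond, C3-C6 drops to a single bond and C9-O2 drops to a single bond.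

The furan and the aldehyde unit stay the same throughout. Only the group on the methylene carbon differs, one carbon away from C9. The members fall into two groups as drawn. In the ethoxy member and in the fluoro member, `O=CCF`, an oxygen or a fluorine is bonded directly to the methylene carbon. In the other four a benzene ring stands there, as in `O=CCc1c(F)c(F)c(F)c(F)c1F`. That ring bears one fluorine in the 3-fluorophenyl member, five in the pentafluorophenyl member, two in the 3,5-difluorophenyl member and one bromine in the 4-bromophenyl member.

From these structures the forecaster reasoned that the aldehyde alone would set the ranking. It expected that a more electron-poor carbonyl would give a lower barrier. The forecaster expected that the pentafluorophenyl member would have the lowest barrier, with the strongest pull of the aryl groups and added contact between its ring and the furan. The fluoro member should come second, with the most direct pull but no such contact. The 3,5-difluorophenyl and 3-fluorophenyl members should follow in order of their fluorine count, each with some ring contact. The 4-bromophenyl member should come next, with a weak pull from a remote bromine. The ethoxy member should have the highest barrier, since the forecaster thought its group would pull weakly and offer no ring contact.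

Now to the calculation: energies are given in electronic energy at ωB97M-V/def2-TZVP//B3LYP-D3(BJ)/def2-SVP in the gas phase and a barrier is counted from the separated molecules, unless something else is named. The blind forecast that the barriers would rise in the order the pentafluorophenyl member, the fluoro member, the 3,5-difluorophenyl member, the 3-fluorophenyl member, the 4-bromophenyl member and the ethoxy member does not hold: in rising order of the barrier in electronic energy above the separated molecules at ωB97M-V/def2-TZVP//B3LYP-D3(BJ)/def2-SVP in the gas phase: the 3,5-difluorophenyl member, 15.9 kcal/mol, and the fluoro member, 15.9 kcal/mol, about the same; the pentafluorophenyl member, 17.6 kcal/mol, and the 3-fluorophenyl member, 17.8 kcal/mol, and the 4-bromophenyl member, 17.8 kcal/mol, and the ethoxy member, 17.9 kcal/mol, about the same. Over these values the calculation finds a range of 2.0 kcal/mol between the lowest and the highest value of the barrier in electronic energy above the separated molecules at ωB97M-V/def2-TZVP//B3LYP-D3(BJ)/def2-SVP in the gas phase in the series.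

What changes from member to member beside the barrier? Take the reaction energy first. Forming `CCOC[C@H]1O[C@H]2C=C(OC)[C@@H]1O2` comes with a reaction energy for the ethoxy member of -5.1 kcal/mol in electronic energy between the separate, relaxed molecules of the two sides at ωB97M-V/def2-TZVP//B3LYP-D3(BJ)/def2-SVP in the gas phase. The calculation assigns a reaction energy for the 3-fluorophenyl member of -6.4 kcal/mol in electronic energy between the separate, relaxed molecules of the two sides at ωB97M-V/def2-TZVP//B3LYP-D3(BJ)/def2-SVP in the gas phase. Next stands a reaction energy for the pentafluorophenyl member of -6.0 kcal/mol in electronic energy between the separate, relaxed molecules of the two sides at ωB97M-V/def2-TZVP//B3LYP-D3(BJ)/def2-SVP in the gas phase. Then comes a reaction energy for the 3,5-difluorophenyl member of -6.4 kcal/mol in electronic energy between the separate, relaxed molecules of the two sides at ωB97M-V/def2-TZVP//B3LYP-D3(BJ)/def2-SVP in the gas phase. For the product `COC1=C[C@H]2O[C@@H](CF)[C@@H]1O2` there is a reaction energy for the fluoro member of -6.9 kcal/mol in electronic energy between the separate, relaxed molecules of the two sides at ωB97M-V/def2-TZVP//B3LYP-D3(BJ)/def2-SVP in the gas phase. The remaining aryl group brings a reaction energy for the 4-bromophenyl member of -6.3 kcal/mol in electronic energy between the separate, relaxed molecules of the two sides at ωB97M-V/def2-TZVP//B3LYP-D3(BJ)/def2-SVP in the gas phase.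

The geometry of the saddle point is the next quantity. In rising order of the length of C6-O2 at the transition state: the ethoxy member, 2.05 Å, and the fluoro member, 2.05 Å, and the 3-fluorophenyl member, 2.07 Å, and the 4-bromophenyl member, 2.07 Å, and the pentafluorophenyl member, 2.07 Å, about the same; the 3,5-difluorophenyl member, 2.11 Å. For the carbon-carbon bond, the optimised structures have C1-C9 measuring 1.83 Å at the transition state of the ethoxy member, C1-C9 measuring 1.85 Å at the transition state of the 3-fluorophenyl member and C1-C9 measuring 1.85 Å at the transition state of the pentafluorophenyl member. The remaining three members show C1-C9 measuring 1.80 Å at the transition state of the 3,5-difluorophenyl member, C1-C9 measuring 1.82 Å at the transition state of the fluoro member and C1-C9 measuring 1.85 Å at the transition state of the 4-bromophenyl member.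

How far has C1-C9 come by then? For this question, the bond orders are of Wiberg's kind, in the IAO basis, at B3LYP-D3(BJ)/def2-SVP. C1-C9 has made 66% of its change in bond order at the transition state of the ethoxy member, while C1-C9 has made 64% of its change in bond order at the transition state of the 3-fluorophenyl member. Among the aryl groups with several fluorines, C1-C9 has made 65% of its change in bond order at the transition state of the pentafluorophenyl member, while C1-C9 has made 68% of its change in bond order at the transition state of the 3,5-difluorophenyl member. C1-C9 has made 67% of its change in bond order at the transition state of the fluoro member, while C1-C9 has made 64% of its change in bond order at the transition state of the 4-bromophenyl member.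

Now C6-O2, in two members. At the transition state of the 3,5-difluorophenyl member, C1-C9 is further along than C6-O2, and C6-O2 has made 35% of its change in bond order at the transition state of the 3,5-difluorophenyl member. C1-C9 is further along than C6-O2 at the transition state of the fluoro member, and C6-O2 has made 38% of its change in bond order at the transition state of the fluoro member. The transition state is central in all six members.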